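I start with what is drawn. One reactant is `Cl[C:8]#[N+:5][O-:2]`. It is a chain of four atoms: a chlorine on C8, then N5, then O2. C8 is drawn with a triple bond to N5. N5 carries the formal positive charge, O2 the formal negative one. So the two ends that can bond outward are C8 and O2.

The other reactant is `O=C1C=CC(=O)[CH:6]=[C:9]1Cl`. It is a six-membered ring with two carbonyl groups and two ring double bonds. One double bond bears only hydrogens. The other is C6-C9. C6 carries a hydrogen and sits next to one carbonyl carbon. C9 carries a chlorine and sits next to the other carbonyl carbon. The labels tell me that it is the chlorinated double bond that reacts.

Now the product, `O=C1C=CC(=O)[C@@H:6]2[C:8](Cl)=[N:5][O:2][C@:9]12Cl`. C8 is bonded to C6. O2 is bonded to C9. That means C8-C6 forms and O2-C9 forms. C8-N5 drops to a double bond. C6-C9 drops to a single bond. The new ring holds C8, N5, O2, C9 and C6, so it has five members and shares the C6-C9 edge with the old carbocycle. C9 ends up with four different neighbours: chlorine, oxygen, a carbonyl carbon and C6.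

I write down my questions. How high is the climb? Where on the path does the transition state lie? Do the two new bonds change together or one after the other?

I need conventions in place. For the energies, what follows is electronic energy at B3LYP-D3(BJ)/def2-SVP in the gas phase wherever nothing else is named, with each barrier counted from the complex of the two partners. For the bonding, by bond order is meant the Wiberg bond order in the IAO basis, by charge the IAO charge.

I walk the path from the reactant end. What I look at is the pair of gaps, C8 to C6 and O2 to C9, and what the energy is where those gaps stand. Near the start of the stretch, at 3% of the stretch of the path in which the bonds change the electronic energy at B3LYP-D3(BJ)/def2-SVP in the gas phase is 5.8 kcal/mol above the complex of the two partners, with C8-C6 at 2.51 Å (bond order 0.07), O2-C9 at 2.63 Å (0.05).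

Next I move to the top of the profile. I keep my eye on the same two contacts and their bond orders. In the calculation, at 27% of that stretch the energy is 9.6 kcal/mol, with C8-C6 at 2.18 Å (bond order 0.29), O2-C9 at 2.43 Å (0.17).

That point is the saddle point, and the transition state lies at 27% of the stretch of the path in which the bonds change. The five reacting atoms form a ring there.

How high is the climb, then? The optimised path has a barrier in electronic energy above the complex of the two partners at B3LYP-D3(BJ)/def2-SVP in the gas phase that comes to 9.6 kcal/mol. On the same geometries the second treatment yields a barrier in electronic energy above the complex of the two partners at ωB97M-V/def2-TZVP//B3LYP-D3(BJ)/def2-SVP in the gas phase that comes to 12.8 kcal/mol.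

One question is still open, the sequence of the two new bonds. I take the whole stretch for this, not a single point. Computed over that stretch, along the path O2-C9 lags behind C8-C6.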